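Look at the reaction as drawn, `CC(=O)[C:1]#[N+:3][O-:8].C[C:7](C)=[S:4]>>CC(=O)[C:1]1=[N:3][O:8][C:7](C)(C)[S:4]1`, and begin with the groups. What sits at the reacting atoms? An acetyl group sits on C1 of `CC(=O)C#[N+][O-]`, and two methyl groups sit on C7 of `CC(C)=S`. The step drawn here, read from left to right, is a 1,3-dipolar cycloaddition of a nitrile oxide to a thiocarbonyl group.

Take the left-hand side one molecule at a time. In the nitrile oxide, C1 carries a triple bond to N3, N3 has a formal positive charge, and O8, bonded to N3, has a formal negative charge. In the thiocarbonyl partner, C7 is double-bonded to S4, and S4 has no other neighbour. And the right-hand side? It is one molecule, `CC(=O)[C:1]1=[N:3][O:8][C:7](C)(C)[S:4]1`, with no formal charges and a ring of five atoms: walk round it and you meet C1, N3, O8, C7 and S4.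

Which bonds are new? Two bonds form, C1-S4 and O8-C7. Which are gone? As drawn, no pair of bonded atoms comes apart. C1-N3, triple on the left, is double on the right, and S4-C7 drops to a single bond. C7 now has four single bonds: to two methyl carbons, to O8 and to S4.

One set of geometries, optimised at B3LYP-D3(BJ)/def2-SVP, serves both levels; by reaction energy is meant the difference between the separate, relaxed molecules of the two sides; the energies are electronic, in the gas phase. This step's reaction energy is -43.6 kcal/mol at B3LYP-D3(BJ)/def2-SVP and -41.0 kcal/mol at B3LYP-D3(BJ)/def2-TZVP; that is a shift of +2.6 kcal/mol. Among the 71 steps counted for this class, the same change of level shifts the reaction energy by +2.3 kcal/mol in the median, by +1.0 kcal/mol to +3.2 kcal/mol in eight of ten; this step, one of those counted, lies inside that span. As to a further step of the class, the reaction energy at B3LYP-D3(BJ)/def2-TZVP is estimated as the one at B3LYP-D3(BJ)/def2-SVP plus 2.3 kcal/mol, with a margin of 1.3 kcal/mol (how far that span reaches from its median); it is the shift's spread that the margin measures: how near either level comes to the true value is another matter. This step by the rule: -43.6 kcal/mol plus 2.3 kcal/mol comes to -41.3 kcal/mol; at B3LYP-D3(BJ)/def2-TZVP the calculation gives -41.0 kcal/mol, 0.3 kcal/mol away, inside the margin. For steps of this kind the more reliable ωB97M-V/def2-TZVP puts the reaction energy about 10 kcal/mol lower than B3LYP-D3(BJ)/def2-TZVP does, which would make it about -51 kcal/mol for this step.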